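We start at the board with what is drawn: `CC/[CH:2]=[N+:4](/C)[CH2-:1].c1coc([C:3]#[CH:5])n1>>CC[C@@H:2]1[N:4](C)[CH2:1][C:3](c2ncco2)=[CH:5]1`. In the first partner, `[CH2-:1]/[N+:4](C)=[CH:2]\CC`, N4 carries a methyl group and a formal plus charge, C1 is a methylene end with a formal minus charge, and C2 bears the ethyl group. In the second partner, C5 bears a hydrogen and C3 bears the oxazol-2-yl ring, attached through the ring carbon that lies between the ring nitrogen and the ring oxygen. Two bonds form, C2-C5 and C1-C3, and the reacting atoms make a ring of five atoms at the transition state.

Now we change one thing. We swap that alkyne for `[CH:5]#[C:3]c1ccncc1`, with the 4-pyridyl ring on C3 and its ring nitrogen opposite the point of attachment. The group that varies stands directly on C3, an atom that gains a bond, and C5 lies next to it. Everything else on the board stays as drawn.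

The forecaster reasoned that the barrier would depend largely on how strongly the ring pulls electron density out of the triple bond. The forecaster expected the 4-pyridyl ring to be a clean and fairly strong acceptor. It reasoned that the oxygen of the oxazol-2-yl ring would feed electron density back and weaken its pull on the alkyne. The forecaster concluded that the 4-pyridyl alkyne would have the lower barrier, and it expected a real gap between the two members.

The setting, unless another is named: electronic energy, ωB97M-V/def2-TZVP//B3LYP-D3(BJ)/def2-SVP, the gas phase, with a barrier measured from the separated molecules. The blind forecast that the 4-pyridyl member would have the lower barrier does not hold: the barrier in electronic energy above the separated molecules at ωB97M-V/def2-TZVP//B3LYP-D3(BJ)/def2-SVP in the gas phase for the oxazol-2-yl member, -2.0 kcal/mol, is lower than that for the 4-pyridyl member, -0.4 kcal/mol. On the size of the gap, the blind forecast of 1.5 kcal/mol for the gap by which the 4-pyridyl member would lie below the other, both barriers taken in electronic energy above the separated molecules at ωB97M-V/def2-TZVP//B3LYP-D3(BJ)/def2-SVP in the gas phase, came out 3.1 kcal/mol too large. Stepping from one member to the other, the barrier in electronic energy above the separated molecules at ωB97M-V/def2-TZVP//B3LYP-D3(BJ)/def2-SVP in the gas phase of the 4-pyridyl member lies 1.6 kcal/mol above that of the oxazol-2-yl member.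

Now we turn to the two transition states. By bond order is meant the Wiberg bond order in the IAO basis, by charge the IAO charge, at B3LYP-D3(BJ)/def2-SVP. We ask of each saddle point how far the two forming bonds have come and what charge sits on C1, C2 and C3. In the calculation, the two members are about the same in the mean share of their change in bond order that the two forming bonds have made, the charge on C2, the charge on C1, the charge on C3 and the synchronicity, all at the transition state. As for the position along the path, the transition state is early in both members. One atom stands outside that list, the alkyne carbon that bears the hydrogen. Here the calculation has a charge of -0.21 e on C5 at the transition state of the oxazol-2-yl member, beside a charge of -0.23 e on C5 at the transition state of the 4-pyridyl member.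

The step ends in `CC[C@H]1C=C(c2ncco2)CN1C` for the oxazol-2-yl member and in `CC[C@@H]1C=C(c2ccncc2)CN1C` for the 4-pyridyl member. Between these two end points, the reaction energy in electronic energy between the separate, relaxed molecules of the two sides at ωB97M-V/def2-TZVP//B3LYP-D3(BJ)/def2-SVP in the gas phase for the oxazol-2-yl member, -91.7 kcal/mol, is lower than that for the 4-pyridyl member, -87.4 kcal/mol. We close on the two barriers once more: the barrier in electronic energy above the separated molecules at B3LYP-D3(BJ)/def2-SVP in the gas phase for the 4-pyridyl member, -4.4 kcal/mol, is higher than that for the oxazol-2-yl member, -5.7 kcal/mol.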